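`c1cc([C@@H:6]2[CH:2]=[CH:5][CH2:9][N:1]=[N:3]2)co1>>c1cc(/[CH:6]=[CH:2]\[CH:5]=[CH2:9])co1.[N:3]#[N:1]`

`c1ccc([C@@H:6]2[CH:2]=[CH:5][CH2:9][N:1]=[N:3]2)nc1>>c1ccc(/[CH:6]=[CH:2]\[CH:5]=[CH2:9])nc1.[N:3]#[N:1]`

As drawn, from left to right, either reaction is a retro-Diels-Alder loss of dinitrogen from a 3,6-dihydropyridazine to a diene.

Notes to self. The 3-furyl member and the 2-pyridyl member both start from the same six-membered ring, with two nitrogens side by side and one carbon-carbon double bond across from them. Going round it: C6, C2, C5, C9, N1, N3, then back to C6. The ring double bonds are C2-C5 and N1-N3; C9 is a methylene and C6 carries one hydrogen plus the group that varies. Two bonds break, C6-N3 and C9-N1, and no new bond between separate atoms forms. Both broken bonds tie the nitrogen pair to ring carbon. N1-N3 rises to a triple bond. C6-C2 and C5-C9 each rise to a double bond, and C2-C5 drops to a single bond. The one change is the group on C6, directly on an atom that loses a bond. In the 3-furyl member it is a furan ring, attached through a carbon that is not adjacent to the oxygen. In the 2-pyridyl member it is a pyridine ring, attached through the carbon adjacent to the ring nitrogen. Products each time: dinitrogen, and an open chain C6, C2, C5, C9 with two double bonds, the ring group on its C6 end and a methylene at C9.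

Gaps of 1.0 kcal/mol or less are left uncalled; the level B3LYP-D3(BJ)/def2-SVP and the gas phase apply to every barrier here; the zero of both barriers is the reactant at its lowest located minimum; the geometries come from B3LYP-D3(BJ)/def2-SVP for both kinds of energy, the harmonic frequencies from the same level; to get the zero-point-corrected energy, the harmonic vibrations' zero-point energy is added to the electronic energy.

The barriers in electronic energy are 8.5 kcal/mol for the 3-furyl member and 9.3 kcal/mol for the 2-pyridyl member: 0.8 kcal/mol apart, and so too close to call.

In the zero-point-corrected energy the calculation gives 6.7 kcal/mol for the 3-furyl member and 7.8 kcal/mol for the 2-pyridyl member: the two lie 1.1 kcal/mol apart, and the 3-furyl member has the lower barrier.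

The barriers move by -1.8 kcal/mol for the 3-furyl member and by -1.5 kcal/mol for the 2-pyridyl member between electronic energy and the zero-point-corrected energy; with its sign, as the 2-pyridyl member's barrier less the 3-furyl member's, the gap reads +0.8 kcal/mol and then +1.1 kcal/mol: a move of 0.3 kcal/mol.

With 315 pairs of 253 reactions of this class counted, the median size of a barrier's move is 1.8 kcal/mol, that of a gap's move 0.1 kcal/mol; 0.3 kcal/mol or less is the move of eight gaps in ten; 144 of the pairs have a gap that is called in electronic energy: in the zero-point-corrected energy the order is kept in 131 of these, turned round in none and too close to call in 13; this pair is among those counted.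

Where a further pair of the class comes in, take the gap in electronic energy as the estimate of the gap in the zero-point-corrected energy, usually to within 0.3 kcal/mol; a barrier by itself moves by 1.8 kcal/mol in the median, at least twice as far as a gap (0.1 kcal/mol); what is counted is what the change of the kind of energy does to a pair's gap, not the error of the harmonic treatment.

With 0.3 kcal/mol, the move of this pair's gap lies within the allowance of 0.3 kcal/mol; in electronic energy the two are too close to call; in the zero-point-corrected energy the 3-furyl member has the lower barrier.

How often such an estimate holds was counted on some computed cases of the class; for further cases it may hold less often.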